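How much does the barrier of this step change when I take it to another level of theory?

Let us begin with the two molecules. In `Br[C:2]([CH:6]=[CH2:4])=[CH2:8]` a bromine sits on C2, right next to the methylene end C8, while C4, the methylene end on the other side, carries only hydrogens. In `N#C[C:9]#[C:5]C#N` each of the two triple-bonded carbons, C9 and C5, bears a cyano group. Written out, the step is `Br[C:2]([CH:6]=[CH2:4])=[CH2:8].N#C[C:9]#[C:5]C#N>>N#C[C:9]1=[C:5](C#N)[CH2:8][C:2](Br)=[CH:6][CH2:4]1`. Read the drawing across: C4-C9 and C8-C5 form, and C6-C2 rises to a double bond. C4-C6 and C2-C8 drop to single bonds, and C9-C5 drops from a triple to a double bond. The drawn product has a six-membered ring, with the bromine still on C2.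

The step drawn here, read from left to right, is a Diels-Alder reaction with an alkyne as the dienophile.

The saddle point and the minima on both sides were optimised at B3LYP-D3(BJ)/def2-SVP, and every other level is a single point on those geometries. At this saddle point the reacting atoms form a ring of six atoms. So what does a change of level do to the barrier of this one saddle point? How high is the barrier at each level? And how does the reaction energy read, level by level?

Here the level is B3LYP-D3(BJ)/def2-SVP in the gas phase, energies are told in electronic energy and a barrier is measured from the separated molecules, save where something else is named.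

Take the shifts next, one level at a time. Going from B3LYP-D3(BJ)/def2-SVP to M06-2X/def2-TZVP//B3LYP-D3(BJ)/def2-SVP, in electronic energy in the gas phase, raises the barrier, counted from the separated molecules, by 4.6 kcal/mol. Turning to the remaining level, going from B3LYP-D3(BJ)/def2-SVP to PBE0-D3(BJ)/def2-SVP//B3LYP-D3(BJ)/def2-SVP, in electronic energy in the gas phase, lowers the barrier, counted from the separated molecules, by 1.7 kcal/mol.

For the barriers themselves, level after level on the same structures (the saddle point and the minima on both sides, from B3LYP-D3(BJ)/def2-SVP), the barrier in electronic energy above the separated molecules in the gas phase reads 12.3 kcal/mol at B3LYP-D3(BJ)/def2-SVP, 16.9 kcal/mol at M06-2X/def2-TZVP and 10.6 kcal/mol at PBE0-D3(BJ)/def2-SVP.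

Now the other end of the path, the product. For the whole step, the calculation has a reaction energy of -67.3 kcal/mol in electronic energy between the separate, relaxed molecules of the two sides at B3LYP-D3(BJ)/def2-SVP in the gas phase. Next in the same order of levels comes a reaction energy of -67.4 kcal/mol in electronic energy between the separate, relaxed molecules of the two sides at M06-2X/def2-TZVP//B3LYP-D3(BJ)/def2-SVP in the gas phase. The remaining level brings a reaction energy of -78.4 kcal/mol in electronic energy between the separate, relaxed molecules of the two sides at PBE0-D3(BJ)/def2-SVP//B3LYP-D3(BJ)/def2-SVP in the gas phase.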